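`CC[C@:2]1(C(F)(F)F)[CH2:3][C:4](=O)[O:1]1>>CC[C:2](C(F)(F)F)=[CH2:3].O=[C:4]=[O:1]`

`CC[C@@:2]1(C2CC2)[CH2:3][C:4](=O)[O:1]1>>CC[C:2](C1CC1)=[CH2:3].O=[C:4]=[O:1]`

Taken from left to right as drawn, the one reaction is a loss of carbon dioxide from a beta-lactone ([2+2] cycloreversion to an alkene) and so is the other.

Both members are built on the same four-membered ring of one oxygen and three carbons. Going round it, O1 is the ring oxygen, C2 carries an ethyl group, C3 is a methylene, and C4 is the carbonyl carbon, which closes back onto O1. In each reaction the left-hand side is this one lactone, and the right-hand side is two separate molecules: carbon dioxide and an open-chain alkene. The ring is gone on the right-hand side. C3-C4 breaks and C2-O1 breaks. C3-C2 rises to a double bond, and C3 becomes the methylene end of the alkene. O1-C4 rises to a double bond, and C4 with its two oxygens is the carbon dioxide.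

One group is changed. The trifluoromethyl member has a trifluoromethyl group on C2, and the cyclopropyl member has a cyclopropyl ring there. On the left-hand side this group sits directly on C2, an atom whose bonds change. On the right-hand side it sits on C2 again, now a carbon of the alkene double bond.

In the solvent model no structure is relaxed again: reactants and products stand as optimised in the gas phase; the reaction energies compared are electronic ones, from the single level B3LYP-D3(BJ)/def2-SVP; for both members the reaction energy is taken between the separate, relaxed molecules of the two sides, right-hand side less left-hand side; a difference of 1.0 kcal/mol or less is too close to call; above that, the lower reaction energy is the more negative or less positive one.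

Taken in the gas phase, the reaction energy is -8.7 kcal/mol in the trifluoromethyl member's case and -4.7 kcal/mol in the cyclopropyl member's; the difference comes to 4.0 kcal/mol, and the lower value belongs to the trifluoromethyl member.

In a conductor-like polarizable continuum model of acetonitrile the reaction energy of the trifluoromethyl member is -6.3 kcal/mol and that of the cyclopropyl member -2.0 kcal/mol, so that the trifluoromethyl member lies 4.3 kcal/mol lower.

Subtracting the trifluoromethyl member's reaction energy from the cyclopropyl member's gives the energy of a formal exchange: the cyclopropyl member's reaction forwards, the trifluoromethyl member's backwards.

From the gas phase to the conductor-like model of acetonitrile, +2.4 kcal/mol is the shift of the trifluoromethyl member's reaction energy and +2.7 kcal/mol that of the cyclopropyl member's; the difference was +4.0 kcal/mol and becomes +4.3 kcal/mol: a change of 0.3 kcal/mol.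

The count for this class covers 196 pairs built from 106 reactions: this change of medium shifts a reaction energy by 2.7 kcal/mol and the difference within a pair by 0.6 kcal/mol, median sizes; in eight pairs out of ten the difference changes by at most 1.0 kcal/mol; a lower member is named in the gas phase in 140 pairs; in the conductor-like model of acetonitrile that member stays lower in 120, gives way in none, and the call is too close in 20; this pair was itself counted.

In the case of one more pair from this class, take the difference in the conductor-like model of acetonitrile to be its value in the gas phase: within 1.0 kcal/mol of that value eight times out of ten; in 120 of the 140 ranked pairs the lower member stays the same; single reaction energies are shifted at least twice as much, 2.7 kcal/mol against 0.6 kcal/mol in the median; the accuracy of the continuum model is not what these counts test.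

This pair: a change of 0.3 kcal/mol in the difference, within the 1.0 kcal/mol that covers eight pairs in ten; in the gas phase as in the conductor-like model of acetonitrile, the lower reaction energy belongs to the trifluoromethyl member.

How often such an estimate holds was counted on some computed cases of the class; for further cases it may hold less often.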